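In the step `C/[CH:3]=[N:6]\N.C=[C:5](C)[NH2:9]>>C=[C:5](C)[N:6](N)[CH:3](C)[NH2:9]`, C3 carries a methyl group and one hydrogen and stands doubly bonded to N6, and N6 carries an amino group. C5 carries a methyl group and a methylene end, and its single bond to N9 ties it to a primary amino group. By its class are meant the steps of two public data sets, computed anew, that share its pattern of bonds formed, broken and changed in order between the same elements. One reactant, `C/[CH:3]=[N:6]\N`, is the hydrazone of acetaldehyde: its reacting atoms are the carbon and the nitrogen of the carbon-nitrogen double bond, and the second nitrogen of the hydrazone stays outside the bond changes as a plain amino group on N6. The other reactant, `C=[C:5](C)[NH2:9]`, is an enamine: its reacting atoms are the substituted alkene carbon C5 and the amino nitrogen N9 attached to it. The methylene end and the methyl group on C5 stay where they are, and the double bond to the methylene end is kept. The bond C5-N9 breaks. The new bond N9-C3 forms, and the new bond C5-N6 forms. The bond C3-N6 drops to a single bond. The amino group of the enamine thus passes from C5 to C3, and C5 takes up N6 in its place; no hydrogen changes its atom. At the saddle point, C3, N6, C5 and N9 form a ring of four atoms. In the product, `C=[C:5](C)[N:6](N)[CH:3](C)[NH2:9]`, C3 bears the amino group N9 as well as its methyl group and hydrogen, and N6 bears the alkenyl carbon C5 as well as C3 and its amino group.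

On geometries from B3LYP-D3(BJ)/def2-SVP throughout: electronic energies in the gas phase, with barriers from the separated molecules. Between B3LYP/def2-SVP and B3LYP-D3(BJ)/def2-SVP this step's barrier moves by -7.3 kcal/mol: from 71.4 kcal/mol to 64.1 kcal/mol. For that change the class's median is -6.7 kcal/mol over 106 steps computed alike; eight of ten lie between -8.1 kcal/mol and -5.1 kcal/mol; this step lies inside that span. What to allow for on a next step of this class computed alike: 1.6 kcal/mol around the barrier at B3LYP/def2-SVP with the class's median added, as in eight of ten or more of these steps. For this step too the sum came within the allowance: 64.7 kcal/mol, 0.6 kcal/mol from its barrier at B3LYP-D3(BJ)/def2-SVP; with nothing added the two barriers lie 7.3 kcal/mol apart; this step is itself among the 106 steps counted.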